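In `N#Cc1cccc([C@@H:7]2[CH:2]=[CH:6][CH2:9][S@:3](=O)[O:4]2)c1>>N#Cc1cccc(/[CH:7]=[CH:2]/[CH:6]=[CH2:9])c1.O=[S:3]=[O:4]` two bonds have to break, C9-S3 and C7-O4, and no pair of atoms that stands apart in the reactant becomes bonded. The remaining changes concern bonds already present. C9-C6 rises to a double bond, C2-C7 rises to a double bond and O4-S3 rises to a double bond, while C6-C2 drops to a single bond.

The reactant is a six-membered cyclic sulfinate ester. Reading round the ring from the carbon that bears the benzene ring, the atoms are C7, C2, C6, C9, S3 and O4. C7 carries one hydrogen and the benzene ring, whose cyano group stands meta to that attachment. C2 and C6 are the two alkene carbons, C9 is a methylene bonded to sulfur, and S3 holds a second oxygen, unlabelled, as a sulfinyl group.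

With C9-S3 and C7-O4 broken, the ring falls into two fragments. One holds S3, O4 and the unlabelled oxygen, and this is sulfur dioxide. The other holds the four carbons C7, C2, C6 and C9, a chain that carries the benzene ring at C7 and ends at C9 as a methylene. It is drawn as a diene, with the benzene ring and C6 trans about the double bond between C7 and C2. Counting electron pairs, three go round the ring: those of the two bonds that break and the second pair of the alkene between C2 and C6. Three double bonds appear in their place. The stereocentres of the reactant, C7 and S3, are gone in the products.

The reaction is thus a cycloreversion. All six bond changes belong to the same step, and at the saddle point the reacting atoms form a ring of six atoms, classed as endo. What follows concerns the height of this one saddle point; the timing of the individual bond changes is left open.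

Each number in a solvent rests on single points at the gas-phase geometries, in electronic energy at B3LYP-D3(BJ)/def2-SVP, and is set against the gas phase; the barrier is counted from the minimum at the reactant end of the path; up to 0.5 kcal/mol counts as about the same. For this cycloreversion the calculation gives a barrier of 17.1 kcal/mol in the gas phase. Acetonitrile lowers the barrier by 0.8 kcal/mol in the conductor-like model and lowers it by 0.6 kcal/mol in SMD. Toluene lowers the barrier by 0.4 kcal/mol in the conductor-like model and lowers it by 0.3 kcal/mol in SMD: both count as about the same as in the gas phase. In the conductor-like model the barrier comes out about the same in acetonitrile and in toluene: 0.4 kcal/mol apart. Charges are IAO charges. The labelled atoms are the ring atoms of the reactant as drawn, C7, C2, C6, C9, S3 and O4, and the bonds that change at them are C9-S3 and C7-O4, which break, C9-C6, C2-C7 and O4-S3, which rise to double bonds, and C6-C2, which drops to a single bond. At the transition state the labelled atoms bear about as much charge, signs aside, as at the reactant end of the path. Take 100 steps computed alike whose labelled atoms bear about as much charge, signs aside, at the transition state: acetonitrile in the conductor-like model lowers the barrier in 51 of them, leaves it about the same in 33 and raises it in 16; this step is among the 51 with the lower barrier; in SMD acetonitrile lowers this step's barrier.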